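At the reactant end of the path no bond has started to change, and two separate molecules stand as drawn. The reaction that leads away from them is `COC(=O)[CH:1]=[N+:2]=[N-:7].CC(=O)[C:3]#[CH:8]>>COC(=O)[C@H:1]1[N:2]=[N:7][CH:8]=[C:3]1C(C)=O`. As drawn, from left to right, this step is a 1,3-dipolar cycloaddition of a diazo compound to an alkyne.

What does the diazo side bring? It is methyl diazoacetate, `COC(=O)[CH:1]=[N+:2]=[N-:7]`, and its reacting chain runs C1, N2, N7. C1 bears one hydrogen and the methyl ester group, attached through the carbonyl carbon of the ester. N2, in the middle of the chain, carries the formal positive charge. N7, at the end of the chain, carries the formal negative charge and has N2 as its one neighbour.

And the other molecule? It is `[CH:8]#[C:3]C(C)=O`, a terminal alkyne with a triple bond between C3 and C8. C3 bears an acetyl group, attached through its carbonyl carbon, and the carbonyl carbon bears a methyl group in turn. C8 bears one hydrogen.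

Which new bonds appear? Two bonds form. C1-C3 forms between the diazo carbon and the alkyne carbon that bears the acetyl group. N7-C8 forms between the terminal nitrogen and the alkyne carbon that bears the hydrogen. The carbons bearing the ester group and the acetyl group thus become direct neighbours.

What becomes of the bonds already there? None is marked as breaking, and all five reacting atoms end up in one ring. C1-N2 drops to a single bond. C3-C8 drops to a double bond. N2 and N7 stay joined, and they are drawn with a double bond between them on both sides of the arrow.

What stands at the product end? The product is `COC(=O)[C@H:1]1[N:2]=[N:7][CH:8]=[C:3]1C(C)=O`, a five-membered ring that runs C1, N2, N7, C8, C3 and back to C1. It is drawn with no formal charges. C1 is now a stereocentre, with its hydrogen and the methyl ester group. C3 keeps the acetyl group and C8 keeps its hydrogen, and these two carbons are joined by the ring's carbon-carbon double bond.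

And between the two ends? At the saddle point the reacting atoms form a ring of five atoms.

Counted from the complex of the two partners, the energies are electronic, at B3LYP-D3(BJ)/def2-SVP in the gas phase; how far a bond has come is measured by the share made of its change in Wiberg bond order from end to end of the path. This step's barrier is 20.9 kcal/mol and its reaction energy -40.1 kcal/mol. The saddle point in numbers: C1-C3 2.22 Å (bond order 0.29) and N7-C8 2.20 Å (bond order 0.32).

On the mean the two forming bonds have come 29% of their way at the saddle point; the 233 steps of its class computed alike show a median of 27%, eight of ten between 23% and 30%: this step lies at the upper edge of that span, within a point of its end. These steps split at their median reaction energy, -44.0 kcal/mol: the more downhill half has its saddle points at a median of 25%, the other half at 28%: in this class the bonds have come less far at the saddle points of the more downhill steps; this step is of the less downhill half. Its class beside two others computed alike, in the order of their median reaction energies; each gives that median and the median of how far the bonds have come at the saddle points: this step's own class, 233 steps: -44.0 kcal/mol, 27%; 657 steps of the kind a 1,3-dipolar cycloaddition of a diazo compound to an alkene: -23.3 kcal/mol, 34%; 128 steps of the kind a loss of dihydrogen from a five-membered ring (a 1,4-elimination across the ring): +10.1 kcal/mol, 47%. Eight of ten or more of the steps of this step's class keep within 4 points of its median; allow for as much on a next step of the class; less far the more downhill that next step is. At the more reliable ωB97M-V/def2-TZVP the median reaction energy for the 1,3-dipolar cycloaddition of a diazo compound to an alkene would be about -31 kcal/mol in place of -23.3 kcal/mol.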